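Groups on the reactant, as drawn: `COC(OC)[C@@H:1]1[C:7](=O)[C:3](C)=[C:8]1C`. C1 is a ring carbon with a dimethoxymethyl group and one hydrogen on it, and the drawing gives it a defined configuration. C7, bonded to C1, is the ring carbonyl carbon. C3 is the next ring atom along from C7 and carries a methyl group. C8 carries a methyl group too, and it closes the ring back to C1. C3 and C8 share the ring double bond. Those four carbons make up the whole ring, a cyclobutenone with carbon groups on three of its four ring positions. One ring bond breaks: C7-C1 goes, and the ring opens to a chain. C8-C1 rises to a double bond, C3-C8 drops to a single bond, and C7-C3 rises to a double bond. The result is the vinylketene `COC(OC)/[CH:1]=[C:8](\C)[C:3](C)=[C:7]=O`: C7 now stands at the chain end with two double bonds, one to oxygen and one to C3, and C1 is an alkene carbon bearing the dimethoxymethyl group and one hydrogen.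

The numbers of 33 reactions of our own computing, each, as drawn, an electrocyclic ring opening of a cyclobutenone to a vinylketene, stand together on a card (a summary in numbers, counted over reactions of one class) of this reaction's class; without exception they start from a cyclobutenone with one group or two groups at position 4 and a substituted alkyl group at position 2, 3 or 4; of each the card counts the path that forms the new stereogenic double bond in the (E) form. A barrier counts from the minimum at the reactant end of the path; all energies are electronic, at ωB97M-V/def2-TZVP//B3LYP-D3(BJ)/def2-SVP in the gas phase. With 28.2 kcal/mol as their median, eight of ten of the card's barriers fall between 26.1 kcal/mol and 30.9 kcal/mol. Tried on its own members, each left out in turn, the median of the others misses the calculated barrier by 1.8 kcal/mol on the mean; 67% of these estimates lie within two kcal/mol. The estimate for this reaction is 28.2 kcal/mol: the median of the members beside it. Computed for this reaction itself, the barrier is 28.4 kcal/mol. This reaction's barrier falls inside the span of eight of ten of the card's barriers. The estimate stands 0.2 kcal/mol too low, which is smaller than the 1.8 kcal/mol that the card errs by on the mean. At the saddle point, for C7-C1 the card's middle eight tenths run from 2.08 Å to 2.17 Å, the card's estimate is 2.13 Å, the calculated length 2.14 Å.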